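`O[CH2:1][NH2:5].C[C:8]#[C:4]C`

Look at the ring of six reacting atoms at the saddle point: C1, H1, C4, C8, H5 and N5. You can trace it yourself from the two molecules, `O[CH2:1][NH2:5]` and `C[C:8]#[C:4]C`. What has to happen inside that ring? C1-H1 breaks and N5-H5 breaks. H1-C4 forms and H5-C8 forms. C1-N5 rises to a double bond, and C4-C8 drops to a double bond. What comes out? You get `[H]/N=C\O` and `C/C=C\C`, each of the two alkyne carbons now carrying one of the transferred hydrogens.

Where do the geometries come from? The saddle point and the minima on both sides were optimised at B3LYP-D3(BJ)/def2-SVP, in the gas phase, and every other level named below is a single point on those structures. That leaves you with two questions. How high is the barrier of this step? And what does going to another level do to that number?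

One convention before any energy appears: unless something else is named, an energy here is an electronic energy at B3LYP-D3(BJ)/def2-SVP in the gas phase, and a barrier is counted from the separated molecules.

Take the shifts one level at a time, and begin with the dispersion term. In the calculation, at B3LYP-D3(BJ)/def2-SVP, in electronic energy, the D3(BJ) dispersion term lowers the barrier, counted from the separated molecules, by 5.0 kcal/mol. Now change both the method and the basis set. Here going from B3LYP-D3(BJ)/def2-SVP to ωB97M-V/def2-TZVP//B3LYP-D3(BJ)/def2-SVP, in electronic energy in the gas phase, raises the barrier, counted from the separated molecules, by 10.6 kcal/mol.

Now for the heights themselves, in the same order of levels. For the geometry's own level, the computed result is a 36.4 kcal/mol barrier in electronic energy above the separated molecules at B3LYP-D3(BJ)/def2-SVP in the gas phase. Next you have a 41.4 kcal/mol barrier in electronic energy above the separated molecules at B3LYP/def2-SVP//B3LYP-D3(BJ)/def2-SVP in the gas phase. The third value for this saddle point is a 47.0 kcal/mol barrier in electronic energy above the separated molecules at ωB97M-V/def2-TZVP//B3LYP-D3(BJ)/def2-SVP in the gas phase.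

And the other side of the step, what does it yield in energy? Again start with the geometry's own level, where the products give a -23.6 kcal/mol reaction energy in electronic energy between the separate, relaxed molecules of the two sides at B3LYP-D3(BJ)/def2-SVP in the gas phase. Then comes a -22.4 kcal/mol reaction energy in electronic energy between the separate, relaxed molecules of the two sides at B3LYP/def2-SVP//B3LYP-D3(BJ)/def2-SVP in the gas phase. The remaining single point yields a -20.3 kcal/mol reaction energy in electronic energy between the separate, relaxed molecules of the two sides at ωB97M-V/def2-TZVP//B3LYP-D3(BJ)/def2-SVP in the gas phase.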